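Which bonds have to be made and broken in `CC(=O)c1ccc[c:8]([O:7]/[C:9](C)=[N:4]/C)c1>>CC(=O)c1ccc[c:8]([N:4](C)[C:9](C)=[O:7])c1`, and what sits at the reacting atoms on each side? The step drawn here, read from left to right, is a Chapman rearrangement. The new bond is C8-N4, and the bond that is gone is C8-O7. In the same step O7-C9 rises to a double bond and C9-N4 drops to a single bond. The reactant is an imidate: C8, a carbon of a benzene ring, carries O7; O7 is joined by a single bond to C9; and C9 carries a methyl group and a double bond to N4, which bears a second methyl group. The same benzene ring holds an acetyl group, and one ring carbon stands between the carbon bearing that group and C8, which places the acetyl group meta to the reacting carbon. The product is an amide. N4 there has three single bonds, to C8, to C9 and to its methyl group, and C9 carries O7 as a carbonyl oxygen beside its own methyl group. C8 passes from O7 to N4, two atoms that share C9 as a neighbour in the reactant. Reactant and product are isomers. The energies are electronic, in the gas phase; the geometries come from B3LYP-D3(BJ)/def2-SVP and stay the same at both levels; each reaction energy is taken between the reactant and the product, each at its lowest located minimum. For this step the calculation gives a reaction energy of -19.3 kcal/mol at M06-2X/def2-TZVP and of -20.1 kcal/mol at ωB97M-V/def2-TZVP: a shift of -0.8 kcal/mol. Among the 151 steps counted for this class, the median shift is -1.2 kcal/mol, with eight of ten between -1.7 kcal/mol and -0.7 kcal/mol; this step is among those counted and lies inside that span. On a further step of the class, take 1.2 kcal/mol off its reaction energy at M06-2X/def2-TZVP to estimate the one at ωB97M-V/def2-TZVP, allowing 0.5 kcal/mol (how far the span above reaches from its median); what the margin covers is the shift's spread among the counted steps, not the error of either level. Worked on this step, -19.3 kcal/mol less 1.2 kcal/mol makes -20.5 kcal/mol; at ωB97M-V/def2-TZVP the calculation gives -20.1 kcal/mol, 0.4 kcal/mol away, inside the margin.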